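One molecule, `[CH:7]#[N+:2][CH2-:8]`, is a chain of three atoms, C7, N2 and C8. C7 carries one hydrogen and a triple bond to N2, which bears the positive formal charge. C8 is a methylene end with the negative formal charge. The other molecule, `CC(C)(C)O/[CH:3]=[CH:6]/C`, has a double bond, C3-C6, with two unlike ends. The tert-butoxy group sits on C3 through its oxygen, and a methyl group sits on C6. Each of these two carbons also carries one hydrogen.

Which bonds can form? The two ends of the chain can meet the two ends of the double bond in two ways. Path 2 joins C7 to C3 and C8 to C6, as drawn in `[CH:7]#[N+:2][CH2-:8].CC(C)(C)O/[CH:3]=[CH:6]/C>>CC(C)(C)O[C@H:3]1[CH:7]=[N:2][CH2:8][C@@H:6]1C`. Path 1 joins C7 to C6 and C8 to C3, as drawn in `[CH:7]#[N+:2][CH2-:8].CC(C)(C)O/[CH:3]=[CH:6]/C>>CC(C)(C)O[C@H:3]1[CH2:8][N:2]=[CH:7][C@@H:6]1C`. On both paths two carbon-carbon bonds form, C7-N2 drops from a triple to a double bond, and C3-C6 drops to a single bond. Each product holds a five-membered ring with one nitrogen in it.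

Which pairing should be the better match? The forecaster reasoned that C8 would be the nucleophilic end of the chain and C7 the electrophilic end, which is probably mistaken, as the nucleophilic end of a simple nitrile ylide is usually the nitrile carbon, here C7. It reasoned that the oxygen on C3 would donate into the double bond and make C6 the electron-rich end. The forecaster argued that C7 should therefore pair with C6 and C8 with C3. On that basis, the forecaster thought that both pairings of path 2 would be mismatched. The forecaster expected that path 1 would have the lower barrier.

Unless something else is named, an energy here is an electronic energy at ωB97M-V/def2-TZVP on geometries from B3LYP-D3(BJ)/def2-SVP in the gas phase and a barrier is counted from the separated molecules. For the barriers of the two paths, the blind forecast that path 1 would have the lower barrier does not hold: the barrier in electronic energy above the separated molecules at ωB97M-V/def2-TZVP//B3LYP-D3(BJ)/def2-SVP in the gas phase on path 2, 10.4 kcal/mol, and that on path 1, 11.2 kcal/mol, are about the same.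

How far have the new bonds come at the two saddle points? Bond orders are Wiberg bond orders in the IAO basis and charges are IAO charges, at B3LYP-D3(BJ)/def2-SVP. C7-C3 at the transition state of path 2, 2.54 Å, is longer than C8-C6, 2.29 Å. The other pairing gives a second pair of distances: C7-C6 at the transition state of path 1, 2.36 Å, is shorter than C8-C3, 2.41 Å. C7-C6 and C8-C3 are about equally far along at the transition state of path 1. As for where the saddle points stand along their paths, the transition state is early in both paths.

How far apart do the two barriers stand? Set side by side, the barrier in electronic energy above the separated molecules at ωB97M-V/def2-TZVP//B3LYP-D3(BJ)/def2-SVP in the gas phase of path 1 and that of path 2 lie 0.8 kcal/mol apart, which counts as about the same. Path 2 and path 1 lie too close to name a winner.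

What marks the two saddle points apart beyond the distances? The carbons of the chain come next: the charge on C7 at the transition state of path 2, -0.18 e, is more negative than that at the transition state of path 1, -0.12 e, while the charge on C8 at the transition state of path 1, -0.23 e, is more negative than that at the transition state of path 2, -0.20 e. Then come the two carbons of the old double bond. Path 2 shows C3 with a charge of 0.06 e at the transition state of path 2 and C6 with a charge of -0.19 e. Path 1 shows C3 with a charge of 0.01 e at the transition state of path 1 and C6 with a charge of -0.15 e.

What of the two ring products? For these, the reaction energy in electronic energy between the separate, relaxed molecules of the two sides at ωB97M-V/def2-TZVP//B3LYP-D3(BJ)/def2-SVP in the gas phase on path 2, -73.5 kcal/mol, and that on path 1, -74.0 kcal/mol, are about the same.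

One further look at the barriers remains, on the energies of the geometry calculations: the barrier in electronic energy above the separated molecules at B3LYP-D3(BJ)/def2-SVP in the gas phase on path 2, 7.8 kcal/mol, and that on path 1, 8.7 kcal/mol, are about the same.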